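How do I go through two reactions that share no molecule, beginning with what is drawn?

`[H]/N=[C:10](\C)[C@H:13](C)[CH2:4][NH2:3]>>C[CH:13]=[CH2:4].[H]/N=[C:10](\C)[NH2:3]` is the first reaction, and `C/[CH:6]=[CH:2]/[C:8](O)(O)[CH:1]=[CH2:14]>>C[C:6]#[CH:2].O[C:8](O)=[CH:1][CH3:14]` is the second reaction. Take the drawings one at a time, walk along each chain of atoms, and note what every labelled atom holds on the left and on the right of the arrow. A patient tally of that kind is all you need for now.

Start with the first reaction. What goes in is a short open chain with a nitrogen group at each end. At one end stands C10, a carbon that carries a methyl group and a double bond to an imine nitrogen with its hydrogen. C10 is joined to C13, a stereocentre that carries a methyl group and one hydrogen. C13 is joined to C4, a methylene carbon, and C4 bears the amino group with its nitrogen N3. Hydrogens stand on both methyl groups, on C13, on C4, on N3 and on the imine nitrogen.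

Now look to the right of the arrow. Propene has appeared, built from C13, C4 and the methyl group that C13 carried. Beside it stands an amidine: C10 holds its methyl group and its imine nitrogen on both sides of the arrow, and on the right it holds N3 as well. Each change can now be named. C10-N3 forms. C13-C10 breaks. C4-N3 breaks. C13-C4 rises to a double bond. The amino nitrogen has travelled from C4 to C10, and the imine nitrogen stays where it was. Of the four bonds that change, none runs to hydrogen. The atoms C10, C13, C4 and N3 form a ring of four atoms at the transition state.

Each barrier is counted from the minimum at the reactant end of the path; all stand at ωB97M-V/def2-TZVP on geometries from B3LYP-D3(BJ)/def2-SVP in the gas phase. Temperature 298.15 K; zero-point and thermal terms from a frequency calculation at B3LYP-D3(BJ)/def2-SVP. The first reaction's barrier in kcal/mol: electronic energy 73.1; with zero-point energy 70.4; enthalpy 70.2; free energy (harmonic, 1 atm) 70.9; free energy (low modes after Grimme, 1 M) 70.7.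

Now the second reaction, whose starting material holds oxygen and has no nitrogen anywhere. Its hub is C8, a carbon with two hydroxyl groups. C8 carries two arms. One arm is a vinyl group, with C1 double-bonded to the methylene end C14. The other arm has C2 double-bonded to C6, and C6 bears a methyl group and the hydrogen H6. Hydrogens stand on the two hydroxyl oxygens, on the methyl group, on C2, on C6, on C1 and on C14.

To the right of the arrow stands propyne, made of C6, C2 and that methyl group. The other product keeps C8 with both its hydroxyl groups, and C14 has become a methyl carbon that carries the former H6. The hydrogen H6 has crossed from C6 to C14. C14-H6 forms. H6-C6 breaks. C8-C2 breaks. C6-C2 rises to a triple bond. C8-C1 rises to a double bond. C14-C1 drops to a single bond. The atoms C14, H6, C6, C2, C8 and C1 form a ring of six atoms at the transition state.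

The second reaction's barrier in kcal/mol: electronic energy 69.1; with zero-point energy 64.6; enthalpy 64.5; free energy (harmonic, 1 atm) 65.1; free energy (low modes after Grimme, 1 M) 64.9. Moving the standard state from 1 atm to 1 M leaves both free-energy barriers as they are: in each reaction one species goes in and one saddle point comes out. Apart from the standard state, the last step moves the first reaction's barrier by -0.2 and the second's by -0.2 kcal/mol: the low modes' treatment after Grimme.

Lay the two drawings next to each other and read across. Each drawing loses a carbon-carbon single bond, and each sets free a hydrocarbon of three carbons with a multiple bond: propene in the first reaction, propyne in the second reaction. The partner beside that hydrocarbon keeps the heteroatoms, with two nitrogens on one carbon in the amidine and two oxygens on one carbon in the other product. The differences are plain as well. The starting material of the first reaction has a stereocentre and an imine group, and that of the second reaction has two carbon-carbon double bonds and a carbon with two hydroxyl groups. What travels is a nitrogen group in the first reaction and a single hydrogen in the second reaction. The ring of reacting atoms has four members in the first reaction and six in the second reaction. Across the two drawings, in the second reaction a hydrogen is among the atoms whose bonds form or break, in the first reaction none is; both start from one molecule and end as more than one; the two are paired because their electronic barriers lie within 5.0 kcal/mol, their heavy atoms within three, they share no molecule and are not of one class. In electronic energy the first reaction's barrier is the higher by 4.0 kcal/mol, in free energy (low modes after Grimme, 1 M) by 5.8 kcal/mol: the gap has grown by 1.8 kcal/mol. Zero-point energy changes the first reaction's barrier less the second's by +1.8, the step to enthalpy by -0.1, the step to free energy by +0.1 and the last step by 0.0 kcal/mol; a plus raises the first reaction's barrier against the second's. The largest of the four parts is that of zero-point energy; among pairs of this kind (a hydrogen at the changing bonds in one reaction alone; both from one molecule to more than one) chosen as this one is, computed alike, in which one step leads at all, it is that step in 81 of every 100. Zero-point energy shifts the second reaction's barrier by -4.5 and the first reaction's by -2.7 kcal/mol; the lower of the two steps is the second reaction's. In the second reaction as drawn, H6-C6 breaks at the alkene carbon that also bears the methyl group. Before anything changes the first reaction has twelve bonds to hydrogen as drawn, the second ten. The first reaction has twelve modes above 2,500 cm-1 in the reactant and twelve at the saddle point; the second has ten and nine; in both the first count equals the number of bonds to hydrogen atoms; the second reaction has one such mode fewer at its saddle point and one bond to hydrogen that breaks, H6-C6; the first reaction has none fewer and none that breaks. The first reaction's zero-point step has -0.2 from the modes above 2,500 cm-1 and -2.5 kcal/mol from all other modes together, the second's -4.4 and -0.1 kcal/mol: the part of the modes above 2,500 cm-1 is the lower in the second reaction. In this pair, as in 82 of 100 of its kind, the lower zero-point step is that of the reaction with a hydrogen among the atoms whose bonds form or break; here every pair of the kind is counted, whichever step leads, and only the two zero-point steps are compared. The modes above 2,500 cm-1 are the stretches of the bonds to hydrogen; in the second reaction the hydrogen whose bond breaks has no such stretch at the saddle point, and that stretch's zero-point energy comes off the barrier; all other modes together close again 2.4 kcal/mol of the gap of 4.2 kcal/mol that the modes above 2,500 cm-1 put between the two zero-point steps.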